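`COC(=O)[c:2]1o[cH:5][cH:1][cH:6]1.c1cc(C[CH:4]=[O:7])co1`

The ester group sits on C2 of the furan ring in `COC(=O)[c:2]1[cH:6][cH:1][cH:5]o1`, beside the ring oxygen; C5, on the other side of that oxygen, carries a hydrogen. In `[O:7]=[CH:4]Cc1ccoc1` the aldehyde carbon C4 carries a methylene group joined to a second furan ring.

The step as drawn is `COC(=O)[c:2]1o[cH:5][cH:1][cH:6]1.c1cc(C[CH:4]=[O:7])co1>>COC(=O)[C@@:2]12O[C@@H:5]([CH:1]=[CH:6]1)[O:7][C@H:4]2Cc1ccoc1`. The step drawn here, read from left to right, is a hetero-Diels-Alder reaction of a diene with a heterodienophile. Two bonds form, C2-C4 and C5-O7. C4-O7 drops to a single bond, C2-C6 and C1-C5 drop to single bonds, and C6-C1 rises to a double bond.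

How hard should this be? The forecaster reasoned that the ester group on C2 would draw electron density from the diene. It reasoned that the aldehyde would be a sluggish partner with its strong carbon-oxygen double bond. The furan ring was expected to give up the stabilisation of its ring at the transition state. The forecaster concluded that the barrier would get no help from a catalyst, a solvent or a strongly donating group on the furan.

And where should the step end? The forecaster reasoned that two new single bonds would replace the carbonyl pi bond and the pi system of the furan. It expected the strong carbonyl pi bond to make the balance less favourable than with a carbon-carbon partner. It expected the product to lie below the separated molecules.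

How high is the barrier? Here the level is ωB97M-V/def2-TZVP//B3LYP-D3(BJ)/def2-SVP in the gas phase, energies are told in electronic energy and a barrier is measured from the separated molecules, save where something else is named. The calculation finds a barrier that comes to 23.2 kcal/mol above the separated molecules, in electronic energy at ωB97M-V/def2-TZVP//B3LYP-D3(BJ)/def2-SVP in the gas phase. The blind forecast of 31.0 kcal/mol for the barrier in electronic energy above the separated molecules at ωB97M-V/def2-TZVP//B3LYP-D3(BJ)/def2-SVP in the gas phase was 7.8 kcal/mol too high.

What do other kinds of energy make of the same saddle point? The first stop is a barrier that comes to 25.0 kcal/mol above the separated molecules, in electronic energy with zero-point energy at ωB97M-V/def2-TZVP//B3LYP-D3(BJ)/def2-SVP in the gas phase. The next is a barrier that comes to 24.2 kcal/mol above the separated molecules, in enthalpy at ωB97M-V/def2-TZVP//B3LYP-D3(BJ)/def2-SVP in the gas phase. The free energy of activation is the difference in free energy between the saddle point and the starting molecules, the quantity that governs the rate of the step. The ladder continues with a barrier that comes to 39.0 kcal/mol above the separated molecules, in free energy (harmonic, 1 atm) at ωB97M-V/def2-TZVP//B3LYP-D3(BJ)/def2-SVP in the gas phase. The treatment of the low modes enters with a barrier that comes to 39.8 kcal/mol above the separated molecules, in free energy (low modes after Grimme, 1 atm) at ωB97M-V/def2-TZVP//B3LYP-D3(BJ)/def2-SVP in the gas phase. The standard state enters with a barrier that comes to 37.1 kcal/mol above the separated molecules, in free energy (harmonic, 1 M) at ωB97M-V/def2-TZVP//B3LYP-D3(BJ)/def2-SVP in the gas phase, and its counterpart is a barrier that comes to 37.9 kcal/mol above the separated molecules, in free energy (low modes after Grimme, 1 M) at ωB97M-V/def2-TZVP//B3LYP-D3(BJ)/def2-SVP in the gas phase.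

What do other levels make of the same geometries? With the saddle point and the minima on both sides kept as optimised at B3LYP-D3(BJ)/def2-SVP, the barrier in electronic energy above the separated molecules in the gas phase comes to 22.7 kcal/mol at B3LYP-D3(BJ)/def2-SVP, 32.0 kcal/mol at B3LYP/6-31G(d), 21.8 kcal/mol at PBE0-D3(BJ)/def2-TZVP and 23.2 kcal/mol at ωB97M-V/def2-TZVP. Two of these can be set against the geometry's own level. Going from B3LYP-D3(BJ)/def2-SVP to B3LYP/6-31G(d)//B3LYP-D3(BJ)/def2-SVP, in electronic energy in the gas phase, raises the barrier, counted from the separated molecules, by 9.3 kcal/mol. Going from B3LYP-D3(BJ)/def2-SVP to PBE0-D3(BJ)/def2-TZVP//B3LYP-D3(BJ)/def2-SVP, in electronic energy in the gas phase, moves the barrier, counted from the separated molecules, by 0.9 kcal/mol: the two values count as about the same.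

Where does the step lead? The path ends with a reaction energy of 11.3 kcal/mol between the minima at the two ends of the path, in electronic energy at ωB97M-V/def2-TZVP//B3LYP-D3(BJ)/def2-SVP in the gas phase. The same path also shows a reaction energy of 18.8 kcal/mol between the minima at the two ends of the path, in electronic energy at B3LYP-D3(BJ)/def2-SVP in the gas phase. The separate molecules show a reaction energy of 3.2 kcal/mol between the separate, relaxed molecules of the two sides, in electronic energy at ωB97M-V/def2-TZVP//B3LYP-D3(BJ)/def2-SVP in the gas phase. The blind forecast of -6.0 kcal/mol for the reaction energy in electronic energy between the separate, relaxed molecules of the two sides at ωB97M-V/def2-TZVP//B3LYP-D3(BJ)/def2-SVP in the gas phase was 9.2 kcal/mol too low.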